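`C[C:8](C)=[C:3]=O.C[C:5]#[CH:4]`

Two new bonds have to be made, C8-C5 and C3-C4, in `C[C:8](C)=[C:3]=O.C[C:5]#[CH:4]>>C[C:8]1(C)[C:3](=O)[CH:4]=[C:5]1C`.

As drawn, from left to right, this step is a [2+2] cycloaddition of a ketene with an alkyne to a cyclobutenone.

On the left stands dimethylketene, `C[C:8](C)=[C:3]=O`: C8 carries two methyl groups and is double-bonded to C3, and C3 is double-bonded to the oxygen. Its partner is propyne, `[CH:4]#[C:5]C`, with C4 as the terminal alkyne carbon, bearing a hydrogen, and C5 as the internal one, bearing a methyl group. On the right stands a single molecule, `C[C:5]1=[CH:4][C:3](=O)[C:8]1(C)C`, with a four-membered ring of C8, C3, C4 and C5. The new C8-C5 bond joins the dimethyl carbon of the ketene to the methyl-bearing alkyne carbon. The new C3-C4 bond joins the carbonyl carbon to the hydrogen-bearing alkyne carbon. C8-C3 drops to a single bond. C4-C5 is triple on the left and double on the right.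

The comparison is of electronic energies in the gas phase; both levels are run on one set of geometries, from B3LYP-D3(BJ)/def2-SVP; a reaction energy is the difference between the separate, relaxed molecules of the two sides.

From B3LYP-D3(BJ)/def2-SVP to B3LYP-D3(BJ)/def2-TZVP this step's reaction energy goes from -46.4 kcal/mol to -39.5 kcal/mol; the shift is +6.9 kcal/mol.

Among the 76 steps counted for this class, the median shift is +7.1 kcal/mol, with eight of ten between +5.9 kcal/mol and +8.0 kcal/mol; among those counted, this step lies inside that span.

As to a further step of the class, add 7.1 kcal/mol to its reaction energy at B3LYP-D3(BJ)/def2-SVP to estimate the one at B3LYP-D3(BJ)/def2-TZVP, usually to within 1.2 kcal/mol (how far the span above reaches from its median); the margin tells how well the one level can stand in for the other in this class, not how accurate either is.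

For this step the rule yields -46.4 kcal/mol plus 7.1 kcal/mol, that is -39.3 kcal/mol; at B3LYP-D3(BJ)/def2-TZVP the calculation gives -39.5 kcal/mol; 0.2 kcal/mol apart, inside the margin.

How often such an estimate holds was counted on some computed cases of the class; for further cases it may hold less often.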